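`Br[C:7]#[N+:8][O-:6].[CH2:9]=[O:3]>>Br[C:7]1=[N:8][O:6][CH2:9][O:3]1`

`Br[C:7]#[N+:8][O-:6].FC(F)(F)[CH:9]=[O:3]>>FC(F)(F)[C@H:9]1[O:6][N:8]=[C:7](Br)[O:3]1`

The two reactions drawn here belong to one class: read from left to right, each is a 1,3-dipolar cycloaddition of a nitrile oxide to a carbonyl group.

One change separates the two drawings: the hydrogen member has formaldehyde as its carbonyl partner, with two hydrogens on C9, and in the trifluoromethyl member a trifluoromethyl group replaces one of those hydrogens. That partner is trifluoroacetaldehyde. The group stands directly on C9, a reacting atom that takes a new bond. The other partner is identical in both members: bromonitrile oxide, a chain with bromine on C7, a triple bond from C7 to N8, and O6 on N8, drawn with a formal plus charge on N8 and a formal minus charge on O6. In each carbonyl partner, O3 is double-bonded to C9. Two bonds form in both members: C7-O3 and O6-C9. O3-C9 drops to a single bond, and C7-N8, triple in the reactant, is drawn double in the product. Bromine stays on C7, and no atom leaves. The products are rings of five atoms, running O3, C7, N8, O6, C9, with C9 between the two oxygens. In the hydrogen member's product C9 keeps two hydrogens; in the trifluoromethyl member's it holds one hydrogen and the trifluoromethyl group, and is drawn as a stereocentre.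

One set of geometries, from B3LYP-D3(BJ)/def2-SVP, serves both levels; at 1.0 kcal/mol or less a gap counts as too close to call; both members' barriers are counted from the separated molecules; all barriers here are electronic energies in the gas phase. For the hydrogen member the barrier at M06-2X/def2-TZVP is 12.4 kcal/mol, for the trifluoromethyl member it is 9.2 kcal/mol; the trifluoromethyl member's is the lower by 3.2 kcal/mol. At ωB97M-V/def2-TZVP, the hydrogen member has a barrier of 9.4 kcal/mol and the trifluoromethyl member one of 6.3 kcal/mol, a gap of 3.1 kcal/mol with the trifluoromethyl member as the lower. From M06-2X/def2-TZVP to ωB97M-V/def2-TZVP the hydrogen member's barrier moves by -3.0 kcal/mol and the trifluoromethyl member's by -2.9 kcal/mol; the trifluoromethyl member's barrier less the hydrogen member's makes a gap of -3.2 kcal/mol before the change and of -3.1 kcal/mol after, a move of 0.1 kcal/mol. Over 41 counted pairs, made of 41 reactions of this class, a gap moves by 0.7 kcal/mol in the median where a barrier moves by 3.0 kcal/mol (sizes alone), and by 0.8 kcal/mol or less in eight pairs of ten; the order that is called at M06-2X/def2-TZVP, in 33 pairs, stands at ωB97M-V/def2-TZVP in 33, is turned round in none and is too close to call in none; this pair is one of those counted. Should a further pair of this class come up, the gap at ωB97M-V/def2-TZVP is usually found within 0.8 kcal/mol of the gap at M06-2X/def2-TZVP; against a gap's 0.7 kcal/mol, a barrier's own median move is 3.0 kcal/mol: twice as much or more; these numbers leave aside how near either level comes to the truth. Worked on this pair: a move of 0.1 kcal/mol, within the 0.8 kcal/mol that eight of ten keep; the order of the two holds, with the trifluoromethyl member the lower at M06-2X/def2-TZVP as at ωB97M-V/def2-TZVP.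

How often such an estimate holds was counted on some computed cases of the class; for further cases it may hold less often.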